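How high is the barrier when a methyl radical meets this ring, and where does the step finish? Take the reaction as drawn: `c1cccc2c1[cH:3][c:9](-c1cc(-c3ccc4c(cccc4)c3)c(c(n1)OC)C#N)o2.[CH3:4]>>c1cc2ccc(cc2cc1)-c1cc(nc(c1C#N)OC)[C:9]1Oc2ccccc2[C@@H:3]1[CH3:4]`. In kind, the step is an attack of a small carbon radical on a carbon of a five-membered aromatic ring.

Begin with what you can read off the structures. The five-membered ring of the substrate holds the oxygen, C9, C3 and two carbons of the fused benzene ring. C3 carries one hydrogen. C9 is bonded to the ring oxygen and bears a pyridine ring, and that pyridine ring carries a methoxy group, a cyano group and a naphthyl group. Which bonds change? One bond forms, C3-C4, and none breaks. C9-C3 turns into a single bond. In the product, C3 bears a hydrogen and the methyl group, while C9 has three neighbours and the unpaired electron.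

How far apart are C3 and C4 at the transition state? The computed structure has a C3-C4 length of 2.32 Å in the transition structure, and the product has C3-C4 at 1.54 Å at the path's end. What about the ring bond? Set three structures side by side: C9-C3 measuring 1.35 Å at the path's reactant end, C9-C3 measuring 1.37 Å at the transition state and C9-C3 measuring 1.50 Å at the path's end.

Now you can ask for the height of the step. Numbers mean gas-phase electronic energy, measured from the separated molecules. OrbMol v2 (a neural network potential) gave the geometries and energies. In the calculation, the climb comes out as a barrier of 5.2 kcal/mol. Where does the step finish? The two sides stand at a -33.0 kcal/mol reaction energy, between the isolated, relaxed molecules of both sides. A single starting conformer stands behind the barrier. The potential imitates ωB97M-V with def2-TZVPD. To match DFT on similar steps, the energy of the separated reactants was raised by four tenths of a kcal/mol.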